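What could anyone know before a single number exists? Only the drawing. The open chain `N[C:6](N)=[CH:5][CH:3]=[CH2:2]` carries two amino groups on C6 and ends in a methylene group at C2; the product `N[C:6]1(N)[CH2:2][CH:3]=[CH:5]1` is a ring of four carbon atoms. To get from one to the other, C6-C2 forms. C6-C5 drops to a single bond, C5-C3 rises to a double bond, and C3-C2 drops to a single bond. No bond is broken outright, and the reacting atoms themselves make up the four-membered ring of the transition state.

What did the forecaster make of this? The reasoning ran in two parts. The forecaster expected the closed ring to lie above the open chain in energy, so the climb should be the cost of the reverse opening plus that energy difference. The two amino groups were expected to polarise the chain, with C2 as the nucleophilic end and C6 taking on some positive character, and this should take something off the barrier, while turning both amino groups through the closing motion should add a little back. From the expected energy difference the forecaster further reasoned that the transition state should lie toward the product side, with the new bond already fairly short and the change of shape largely done, and called it late.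

What has to be known to test this? To begin with, the course of the path. At B3LYP-D3(BJ)/def2-SVP, gas phase, the path runs in one stage. Then the geometry at the top: this level gives a C6-C2 distance of 2.20 Å at the transition state, to be read against a C6-C2 distance of 1.59 Å at the product end of the path. How much of a bond is that? The bond orders answer: C6-C2 has come 47% of the way from its reactant to its product Wiberg bond order at the transition state. The rest of the chain can be asked the same question, and the calculation shows C6-C5 with a Wiberg bond order (IAO basis) of 1.17, C5-C3 with a Wiberg bond order (IAO basis) of 1.66 and C3-C2 with a Wiberg bond order (IAO basis) of 1.30.

Does charge build up at the two ends? For C6 the calculation gives an IAO charge of 0.25 e on C6 at the reactant end of the path and an IAO charge of 0.26 e on C6 at the transition state. For C2 it gives an IAO charge of -0.36 e on C2 at the reactant end of the path and an IAO charge of -0.39 e on C2 at the transition state.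

Then the energies. Where does the ring stand against the chain? This level gives a reaction energy of 22.6 kcal/mol in electronic energy between the minima at the two ends of the path. And the climb itself comes out as a barrier of 48.5 kcal/mol in electronic energy.

Now the guesses, one at a time. On the length of the new bond: the blind forecast of 2.12 Å for C6-C2 at the transition state came out 0.08 Å too short, which counts as a hit. On where the top of the path lies: the blind forecast that the transition state would be late does not hold: the transition state is central. On the energy: the blind forecast of 37.0 kcal/mol for the barrier in electronic energy above the minimum at the reactant end of the path came out 11.5 kcal/mol too low.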